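Look at the drawing with me: `C1CCC([C@@H:9]([O:5][CH:8]=[CH2:7])[CH:3]=[CH2:4])C1`. What sits on the reacting atoms? C9 carries a cyclopentyl ring, the ether oxygen O5 and the vinyl group made of C3 and C4. O5 is joined on its other side to C8, and C8 is double-bonded to the unsubstituted methylene end C7. Now compare the product, `C1CCC(/[CH:9]=[CH:3]/[CH2:4][CH2:7][CH:8]=[O:5])C1`. C7-C4 forms, O5-C9 breaks. C8-O5 rises to a double bond, C9-C3 rises to a double bond. C7-C8 drops to a single bond, C3-C4 drops to a single bond. At the transition state the reacting atoms form a ring of six atoms, a chair.

How high would you put the climb with no computer at hand? The forecaster reasoned that the cyclopentyl group on the carbon leaving oxygen should steady the alkene character and partial positive charge it pictured there. It expected the barrier to come out somewhat under that of the unsubstituted parent ether. What of the energy released? The forecaster argued that trading the ether linkage for a carbonyl group should pay well, and that the internal alkyl-bearing trans alkene should add something over the terminal vinyl group. It expected a clearly exothermic step.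

Before any number, you need the convention: energies are given in electronic energy at ωB97M-V/def2-TZVP//B3LYP-D3(BJ)/def2-SVP in the gas phase, unless something else is named, and a barrier is counted from the reactant at its lowest located minimum. For the saddle point you then get a barrier of 31.3 kcal/mol in electronic energy above the reactant at its lowest located minimum at ωB97M-V/def2-TZVP//B3LYP-D3(BJ)/def2-SVP in the gas phase. The blind forecast of 27.0 kcal/mol for the barrier in electronic energy above the reactant at its lowest located minimum at ωB97M-V/def2-TZVP//B3LYP-D3(BJ)/def2-SVP in the gas phase came out 4.3 kcal/mol too low. Across the whole step you find a reaction energy of -16.3 kcal/mol in electronic energy between the separate, relaxed molecules of the two sides at ωB97M-V/def2-TZVP//B3LYP-D3(BJ)/def2-SVP in the gas phase. On that side of the ledger, the blind forecast of -20.0 kcal/mol for the reaction energy in electronic energy between the separate, relaxed molecules of the two sides at ωB97M-V/def2-TZVP//B3LYP-D3(BJ)/def2-SVP in the gas phase came out 3.7 kcal/mol too low.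

Is that the only barrier you can quote for this saddle point? Keep the structures fixed and change the method: on the geometries optimised at B3LYP-D3(BJ)/def2-SVP, the saddle point's and those of the minima on both sides, the barrier in electronic energy above the reactant at its lowest located minimum in the gas phase comes to 25.6 kcal/mol at B3LYP-D3(BJ)/def2-SVP, 32.4 kcal/mol at M06-2X/6-31G(d), 32.2 kcal/mol at M06-2X/def2-TZVP and 31.3 kcal/mol at ωB97M-V/def2-TZVP. Taking the functional with the small basis, set against B3LYP-D3(BJ)/def2-SVP, M06-2X/6-31G(d)//B3LYP-D3(BJ)/def2-SVP raises the barrier, counted from the reactant at its lowest located minimum, by 6.7 kcal/mol, both in electronic energy in the gas phase. With the triple-zeta basis, set against B3LYP-D3(BJ)/def2-SVP, M06-2X/def2-TZVP//B3LYP-D3(BJ)/def2-SVP raises the barrier, counted from the reactant at its lowest located minimum, by 6.6 kcal/mol, both in electronic energy in the gas phase.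

What does a surrounding medium do? For the first medium, going from the gas phase to a conductor-like polarizable continuum model of toluene at B3LYP-D3(BJ)/def2-SVP, in electronic energy, moves the barrier, counted from the reactant at its lowest located minimum, by 0.5 kcal/mol, which counts as about the same. For the second, going from the gas phase to the SMD (solvation model based on density) continuum model of acetonitrile at B3LYP-D3(BJ)/def2-SVP, in electronic energy, lowers the barrier, counted from the reactant at its lowest located minimum, by 1.2 kcal/mol.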